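`[CH2:3]=[S+:4][O-:9].c1cncc([C:6]#[CH:7])c1>>c1cncc([C:6]2=[CH:7][O:9][S:4][CH2:3]2)c1`

`[CH2:3]=[S+:4][O-:9].FC(F)(F)[C:6]#[CH:7]>>FC(F)(F)[C:6]1=[CH:7][O:9][S:4][CH2:3]1`

Each of the two reactions drawn here, read from left to right, is a 1,3-dipolar cycloaddition of a sulfine (a thiocarbonyl oxide) to an alkyne.

Both reactions start from the same sulfine, a three-atom chain C3-S4-O9 in which C3 is a methylene carbon doubly bonded to S4, S4 bears a formal positive charge and O9 a formal negative charge. Both alkynes are terminal: C7 carries a hydrogen atom, C6 carries the substituent, and C6-C7 is a triple bond. In the 3-pyridyl member and the trifluoromethyl member alike, two new bonds form, C3-C6 and O9-C7, which join the two ends of the sulfine chain to the two alkyne carbons. Nothing breaks: every pair of atoms bonded in the reactants remains bonded in the product. C3-S4 drops to a single bond, and C6-C7 is a double bond in the product. The one group that is changed sits on C6, an atom that gains a bond. In the 3-pyridyl member it is a six-membered ring of five carbons and one nitrogen, joined to C6 through a ring carbon one atom removed from that nitrogen. In the trifluoromethyl member it is a carbon bearing three fluorine atoms. Each product is a five-membered ring of C3, S4, O9, C7 and C6, free of formal charges, with the group still on C6.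

A gap is called only where it is larger than 1.0 kcal/mol; no structure is optimised anew in the solvent model: the geometries are the gas-phase ones; all barriers here are electronic energies from one level, B3LYP-D3(BJ)/def2-SVP; the zero of both barriers is the separated molecules.

In the gas phase, the 3-pyridyl member has a barrier of 13.5 kcal/mol and the trifluoromethyl member one of 7.9 kcal/mol; the trifluoromethyl member's is the lower by 5.6 kcal/mol.

For the 3-pyridyl member the barrier in a conductor-like polarizable continuum model of acetonitrile is 16.3 kcal/mol, for the trifluoromethyl member it is 10.8 kcal/mol; the gap is 5.5 kcal/mol, and the lower barrier is the trifluoromethyl member's.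

Set against the gas phase, the conductor-like model of acetonitrile moves the 3-pyridyl member's barrier by +2.8 kcal/mol and the trifluoromethyl member's by +2.9 kcal/mol: the gap (the trifluoromethyl member's barrier less the 3-pyridyl member's) goes from -5.6 kcal/mol to -5.5 kcal/mol and so moves by 0.1 kcal/mol.

With 562 pairs of 457 reactions of this class counted, a gap moves by 0.4 kcal/mol in the median where a barrier moves by 3.0 kcal/mol (sizes alone), and by 1.0 kcal/mol or less in eight pairs of ten; among the 276 pairs with a called gap in the gas phase the order is the same in the conductor-like model of acetonitrile for 221, the other way round for 1 and too close to call for 54; this pair is one of those counted.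

If a further pair of this class is in question, the gap in the gas phase stands for the gap in the conductor-like model of acetonitrile, give or take 1.0 kcal/mol in eight cases of ten; the barriers themselves move at least twice as far: 3.0 kcal/mol in the median against 0.4 kcal/mol; these numbers leave aside how near the continuum model comes to the truth.

Here the gap moves by 0.1 kcal/mol, which is within the allowance of 1.0 kcal/mol; the trifluoromethyl member has the lower barrier in the gas phase and in the conductor-like model of acetonitrile alike: the order holds.

How often such an estimate holds was counted on some computed cases of the class; for further cases it may hold less often.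

Oxidised sulfur needs a larger basis than def2-SVP. B3LYP-D3(BJ)/def2-SVP puts the gas-phase barriers too low: on the same geometries ωB97M-V/def2-TZVP gives 23.9 kcal/mol for the 3-pyridyl member and 17.8 kcal/mol for the trifluoromethyl member.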